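`Cl/[CH:4]=[CH:7]/[CH2:1][N:6]=[N+:9]=[N-:3]>>Cl[C@H:4]([N:3]=[N+:9]=[N-:6])[CH:7]=[CH2:1]`

`Br/[CH:4]=[CH:7]/[CH2:1][N:6]=[N+:9]=[N-:3]>>Br[C@@H:4]([N:3]=[N+:9]=[N-:6])[CH:7]=[CH2:1]`

One class holds both reactions shown: taken from left to right as drawn, either one is a [3,3]-sigmatropic shift of an allylic azide (Winstein rearrangement).

Both the chloro member and the bromo member share one skeleton: a chain of three carbons, C1, C7 and C4, and an azide of three nitrogens, N6, N9 and N3. On the left-hand side of each reaction the azide is bound through N6 to the methylene carbon C1, and a double bond joins C7 and C4. On the right-hand side the azide is bound through N3 to C4. N3-C4 is the new bond, and N6-C1 breaks. C1-C7 rises to a double bond, and C7-C4 drops to a single bond. The one group changed is the halogen: chlorine in the chloro member, bromine in the bromo member. On each side it stands directly on C4, an atom whose bonds change: on the left-hand side at the end of the double bond, on the right-hand side on a saturated carbon that also bears the azide.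

The structures of reactants and products were optimised once, at B3LYP-D3(BJ)/def2-SVP, and both levels use them; one definition serves both members: right-hand side less left-hand side, taken between the reactant and the product, each at its lowest located minimum; the reaction energies compared are electronic ones, for the gas phase; a difference of 1.0 kcal/mol or less is too close to call; above that, the lower reaction energy is the more negative or less positive one. Taken at B3LYP/def2-SVP, the reaction energy is 0.0 kcal/mol in the chloro member's case and -0.1 kcal/mol in the bromo member's, 0.1 kcal/mol from each other: no lower member is named. The chloro member's reaction energy at B3LYP-D3(BJ)/def2-SVP amounts to -0.6 kcal/mol, the bromo member's to -1.7 kcal/mol; the difference comes to 1.1 kcal/mol, and the lower value belongs to the bromo member. The bromo member's reaction energy less the chloro member's equals the energy of an exchange on paper, in which the bromo member's reaction runs forwards and the chloro member's backwards. The shifts from B3LYP/def2-SVP to B3LYP-D3(BJ)/def2-SVP are -0.6 kcal/mol (the chloro member) and -1.6 kcal/mol (the bromo member): the difference goes from -0.1 kcal/mol to -1.1 kcal/mol, a change of 1.0 kcal/mol. For this class the count runs over 107 pairs, which draw on 83 reactions: one reaction energy shifts by 0.6 kcal/mol and a pair's difference by 0.4 kcal/mol (median sizes); in eight pairs out of ten the difference changes by 0.9 kcal/mol at most; a lower member is named at B3LYP/def2-SVP in 82 pairs; at B3LYP-D3(BJ)/def2-SVP that member stays lower in 78, gives way in 1, and the call is too close in 3; the pairs counted for the class include this pair. In the case of one more pair from this class, take the difference as it stands at B3LYP/def2-SVP and use that value at B3LYP-D3(BJ)/def2-SVP: eight pairs out of ten stay within 0.9 kcal/mol; in 78 of the 82 ranked pairs the lower member stays the same; single reaction energies are shifted more, but less than twice as much: 0.6 kcal/mol against 0.4 kcal/mol in the median; the accuracy of either level is not what these counts test. The rule, applied to this pair, misses by 1.0 kcal/mol, outside the 0.9 kcal/mol allowed; at B3LYP/def2-SVP no lower member can be named, while at B3LYP-D3(BJ)/def2-SVP the bromo member lies lower.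

How often such an estimate holds was counted on some computed cases of the class; for further cases it may hold less often.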